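`N#C/[CH:5]=[CH:8]\[CH:4]=[CH2:1].O=C/[CH:6]=[CH:3]/Cl`

Which groups sit on or next to the reacting atoms? In the dienophile `O=C/[CH:6]=[CH:3]/Cl`, C6 carries the aldehyde group and C3 carries a chlorine. This partner is the same in all four members. The other partner is a diene with the chain C1, C4, C8, C5, where C1 is a bare methylene end and C5, the opposite end, carries the group that varies. The cyano member brings `C=C/C=C\C#N`, the methoxy member `C=C/C=C\OC`, the acetoxy member `C=C/C=C\OC(C)=O` and the chloro member `C=C/C=C\Cl`.

Which bonds change? Written out for the cyano member, the reaction is `N#C/[CH:5]=[CH:8]\[CH:4]=[CH2:1].O=C/[CH:6]=[CH:3]/Cl>>N#C[C@@H:5]1[CH:8]=[CH:4][CH2:1][C@@H:3](Cl)[C@@H:6]1C=O`. Two bonds form, C1-C3 and C5-C6, and the reacting atoms make up a ring of six atoms at the transition state. In the same step C4-C8 rises to a double bond, and C1-C4, C8-C5 and C3-C6 each drop to a single bond.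

Where does the variation sit? The varied group stands directly on C5, one of the two atoms of the new C5-C6 bond. The new C1-C3 bond lies at the other end of the diene. As drawn, the members group by the atom bound to C5: oxygen in the methoxy and acetoxy members, carbon in the cyano member, chlorine in the chloro member. The oxygen of the methoxy member carries a methyl group, and the oxygen of the acetoxy member carries a carbonyl group.

What order of barriers might the structures lead one to? From the structures one would expect the aldehyde group to drain the double bond of the dienophile and the chlorine to add an inductive pull. The forecaster reasoned that the barrier would fall as the diene grew richer in electrons at its ends. The forecaster expected that the methoxy member would have the lowest barrier, with its oxygen lone pair feeding straight into the diene. The forecaster thought that the acetoxy member would come second because the ester carbonyl would pull on that oxygen lone pair. The forecaster argued that the chloro group would donate only weakly and withdraw inductively, and it judged that this member would come third. The forecaster expected that the cyano group would deplete the diene and mismatch it with its partner, which would give the highest barrier.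

How high are the barriers? Now the calculation speaks. Unless something else is named, an energy here is an electronic energy at ωB97M-V/def2-TZVP on geometries from B3LYP-D3(BJ)/def2-SVP in the gas phase, and a barrier is counted from the separated molecules. The members are compared by their exo transition states, and the endo ones are left out. The blind forecast that the barriers would rise in the order the methoxy member, the acetoxy member, the chloro member and the cyano member does not hold: in rising order of the barrier in electronic energy above the separated molecules at ωB97M-V/def2-TZVP//B3LYP-D3(BJ)/def2-SVP in the gas phase: the acetoxy member, 19.6 kcal/mol, and the methoxy member, 19.6 kcal/mol, about the same; the cyano member, 25.8 kcal/mol; the chloro member, 27.3 kcal/mol. The spread of the four comes to a range of 7.7 kcal/mol between the lowest and the highest value of the barrier in electronic energy above the separated molecules at ωB97M-V/def2-TZVP//B3LYP-D3(BJ)/def2-SVP in the gas phase in the series. Beside it stands a range of 8.1 kcal/mol between the lowest and the highest value of the barrier in electronic energy above the separated molecules at B3LYP-D3(BJ)/def2-SVP in the gas phase in the series.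

Does the reaction energy go along with the barrier? In rising order of the reaction energy in electronic energy between the separate, relaxed molecules of the two sides at ωB97M-V/def2-TZVP//B3LYP-D3(BJ)/def2-SVP in the gas phase: the chloro member, -46.1 kcal/mol, and the acetoxy member, -45.8 kcal/mol, about the same; the methoxy member, -43.5 kcal/mol, and the cyano member, -42.7 kcal/mol, about the same. Among the four members, in two of the three pairs that differ in both, the lower barrier in electronic energy above the separated molecules at ωB97M-V/def2-TZVP//B3LYP-D3(BJ)/def2-SVP in the gas phase goes with the higher reaction energy between the separate, relaxed molecules of the two sides, in the other one with the lower: the two do not go one way together; in two further pairs the barrier differs though the reaction energy does not.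

The transition state comes next. One convention goes with it: by bond order is meant the Wiberg bond order in the IAO basis, by charge the IAO charge, at B3LYP-D3(BJ)/def2-SVP. How far have the two new bonds come? The transition state is early in all four members. In rising order of the length of C1-C3 at the transition state: the methoxy member, 1.94 Å, and the acetoxy member, 1.96 Å, about the same; the chloro member, 2.01 Å, and the cyano member, 2.03 Å, about the same. Set the two new bonds of one member side by side. At the transition state of the methoxy member, C5-C6 is less advanced than C1-C3, and C1-C3 is further along than C5-C6 at the transition state of the chloro member.

Does the C5-C6 distance at the transition state go along with the barrier? In rising order of the length of C5-C6 at the transition state: the cyano member, 2.58 Å; the chloro member, 2.63 Å; the acetoxy member, 2.84 Å; the methoxy member, 2.97 Å. Among the four members, in four of the five pairs that differ in both, the lower barrier in electronic energy above the separated molecules at ωB97M-V/def2-TZVP//B3LYP-D3(BJ)/def2-SVP in the gas phase goes with the longer C5-C6 distance at the transition state, in the other one with the shorter.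

One atom remains, the one that carries the varied group. Does the charge on C5 at the transition state go along with the barrier? In rising order of the charge on C5 at the transition state: the cyano member, -0.17 e; the chloro member, -0.13 e; the acetoxy member, 0.10 e, and the methoxy member, 0.12 e, about the same. Among the four members, in four of the five pairs that differ in both, the lower barrier in electronic energy above the separated molecules at ωB97M-V/def2-TZVP//B3LYP-D3(BJ)/def2-SVP in the gas phase goes with the more positive charge on C5 at the transition state, in the other one with the more negative.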